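The forecaster saw the drawn structures and the bonds that change, and it saw no energy or length from any calculation. The step as drawn is `Clc1cc(C([C@@H]2[C@@H](c3ccccc3)[N:6]([CH:9][C@@H]2C(C)(C)C)C(c2ccccc2)=O)=O)c(cc1)Cl.C(OC)([CH:5]=[CH2:1])=O>>[N:6]1([C@@H:9]([CH2:1][CH:5]C(OC)=O)[C@H](C(C)(C)C)[C@@H]([C@H]1c1ccccc1)C(=O)c1c(Cl)ccc(c1)Cl)C(=O)c1ccccc1`.

In kind, the step is an attack of a carbon radical on an alkene with an acceptor group.

What can anyone read here? C9 is a ring carbon bonded to N6, and it bears the unpaired electron. N6 carries a benzoyl group, and the ring carbon next to C9 carries a tert-butyl group. C1 is the methylene end of the methyl acrylate, and C5 bears the ester group. C9-C1 forms, and C1-C5 drops to a single bond.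

How high should the barrier be, from the structures alone? The forecaster reasoned that N6 would make the radical at C9 nucleophilic. It expected polar charge transfer to the electron-poor acrylate to help. The forecaster expected a price as well, because the stabilised radical would give up that stabilisation on addition. It reasoned that the tert-butyl group would shield one face of C9 and that the benzoyl group would also obstruct the approach. It assumed that some contacts between the partners would be lost at the transition state, and that this would add a little to the barrier. Overall it expected a barrier above that of an unhindered nucleophilic radical.

And how long should C9-C1 be at the transition state? The forecaster judged that trading a pi bond for a sigma bond would give an early transition state. It reasoned that the hindrance and the stabilised radical would make that position somewhat less early.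

What can a calculation add to this? A neural network potential named OrbMol v2 yielded the energies and structures. Barriers count from the partners' complex, as gas-phase electronic energy.

What has to be known first is the height of the climb. The calculation gives a 1.8 kcal/mol barrier. The blind forecast of 9.5 kcal/mol for the barrier ended up 7.7 kcal/mol too high. The start is one located arrangement of the partners, in one conformer, which need not be the lowest.

How much energy separates the two sides of the step? The answer is a reaction energy of -21.9 kcal/mol, between the path's two minima.

Then the bonds, one at a time, beginning with the alkene bond. Its computed lengths are C1-C5 at 1.33 Å at the start of the path, C1-C5 at 1.36 Å at the transition state and C1-C5 at 1.48 Å at the path's product end.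

What of the ring bond from C9 to its nitrogen, which is drawn single on both sides? The optimised structures have N6-C9 measuring 1.38 Å in the path's first minimum, N6-C9 at 1.38 Å in the transition state and N6-C9 at 1.46 Å at the product end.

That leaves the new bond, the one that matters most to the question of the transition state. The optimised structures have C9-C1 of length 1.55 Å at the product end of the path and C9-C1 at 2.24 Å at the saddle. The guess of 2.27 Å for C9-C1 ended up 0.03 Å too long. The potential stands in for ωB97M-V with def2-TZVPD.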